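Which bonds change in this step, and what sits at the reacting atoms?

Start with the groups in the reaction as drawn, `C[C:3]1=[C:6](C)[C@@H:8](Cl)[C:1]1=O>>C[C:3](/[C:6](C)=[CH:8]/Cl)=[C:1]=O`: C8 carries a chlorine and a hydrogen, C3 and C6 each carry a methyl group, and C1 carries the carbonyl oxygen. The step drawn here, read from left to right, is an electrocyclic ring opening of a cyclobutenone to a vinylketene.

Take the reactant atom by atom. It is a four-membered ring of C1, C3, C6 and C8, with a double bond between C3 and C6. C1-C8, the bond joining the carbonyl carbon to the chlorine-bearing carbon, breaks. C3-C6 drops to a single bond. C1-C3 rises to a double bond, and C6-C8 rises to a double bond as well. The product is an open chain: C1 is doubly bonded to both C3 and oxygen, which makes the ketene, and C3-C6 joins that unit to the new alkene.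

As its zero a barrier has the reactant at its lowest located minimum; one level serves throughout, B3LYP-D3(BJ)/def2-SVP, and the energies are electronic; nothing was optimised in a solvent model: the gas-phase geometries are kept, and the energy in such a model is computed on them as they are. This step has a barrier of 25.4 kcal/mol in the gas phase and one of 26.4 kcal/mol in a conductor-like polarizable continuum model of toluene; the shift with the change of medium is +1.0 kcal/mol. Looking at all 919 counted steps of this class, this change of medium moves the barrier by +0.8 kcal/mol in the median; +0.3 kcal/mol to +1.1 kcal/mol covers eight of ten steps; this step, itself counted, lies within that span. When a further step of the class is taken up, its barrier in the gas phase plus 0.8 kcal/mol stands for the one in the conductor-like model of toluene; the margin on that is 0.5 kcal/mol, the span's greatest distance from the median; what the margin covers is the shift's spread among the counted steps, not a model's error; more than half of the median shift is margin here (0.5 kcal/mol of 0.8 kcal/mol): the direction carries to a further step, the size much less so. Worked through for this step, 25.4 kcal/mol plus 0.8 kcal/mol equals 26.2 kcal/mol; the barrier computed in the conductor-like model of toluene is 26.4 kcal/mol, a distance of 0.2 kcal/mol, inside the margin; with nothing added the gap would be 1.0 kcal/mol.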